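`C/[N:3]=[N+:8](\C)[N-:1]C(=O)C(F)(F)F.c1ccc([C:6]#[CH:9])nc1`

Let us begin with what sits on the reacting atoms. In the three-nitrogen chain, N3 carries a methyl group, the central N8 carries the second methyl group and a formal positive charge, and N1 carries a formal negative charge and the trifluoroacetyl group. In the alkyne, C6 carries the pyridyl ring and C9 carries a hydrogen. We write the step on the board: `C/[N:3]=[N+:8](\C)[N-:1]C(=O)C(F)(F)F.c1ccc([C:6]#[CH:9])nc1>>C[N:3]1[N:8](C)[N:1](C(=O)C(F)(F)F)[CH:9]=[C:6]1c1ccccn1`.

The step drawn here, read from left to right, is a 1,3-dipolar cycloaddition of an azimine to an alkyne.

Reading the drawing, we see that N3-C6 and N1-C9 are new bonds, N3-N8 drops to a single bond, and C6-C9 drops to a double bond. The reacting atoms form a ring of five atoms.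

What would one expect from these structures alone? The forecaster reasoned that the trifluoroacetyl group would delocalise the negative charge on N1. That should make the dipole less nucleophilic and should raise the barrier. The pyridyl ring should lower the empty orbital of the alkyne and should partly compensate. The forecaster expected the methyl groups to add little cost. For the overall energy, the forecaster reasoned that two strong nitrogen-carbon bonds would replace one alkyne pi bond and one weak nitrogen-nitrogen pi bond. The charge separation of the dipole should be quenched, and the forecaster mistakenly thought that the new ring would gain cyclic delocalisation, though that ring is in fact not aromatic. The forecaster expected a negative reaction energy from all of this.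

Now we need to agree on what we call the barrier. Barriers are counted from the separated molecules; unless something else is named they are given in electronic energy, in the gas phase, at ωB97M-V/def2-TZVP//B3LYP-D3(BJ)/def2-SVP.

For the saddle point, the calculation arrives at an 8.9 kcal/mol barrier in electronic energy above the separated molecules at ωB97M-V/def2-TZVP//B3LYP-D3(BJ)/def2-SVP in the gas phase. The blind forecast of 19.0 kcal/mol for the barrier in electronic energy above the separated molecules at ωB97M-V/def2-TZVP//B3LYP-D3(BJ)/def2-SVP in the gas phase lies 10.1 kcal/mol over the calculated value.

Let us walk along the kinds of energy from there. Next on the board comes a 9.6 kcal/mol barrier in electronic energy with zero-point energy above the separated molecules at ωB97M-V/def2-TZVP//B3LYP-D3(BJ)/def2-SVP in the gas phase. Then we write a 9.3 kcal/mol barrier in enthalpy above the separated molecules at ωB97M-V/def2-TZVP//B3LYP-D3(BJ)/def2-SVP in the gas phase. The following line has a 23.0 kcal/mol barrier in free energy (harmonic, 1 atm) above the separated molecules at ωB97M-V/def2-TZVP//B3LYP-D3(BJ)/def2-SVP in the gas phase. The low modes come next, with a 24.1 kcal/mol barrier in free energy (low modes after Grimme, 1 atm) above the separated molecules at ωB97M-V/def2-TZVP//B3LYP-D3(BJ)/def2-SVP in the gas phase.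

For a dissolved species, the standard state of a free energy is the reference concentration, in moles per litre, at which that free energy is quoted, in place of a reference pressure. On that footing we have a 21.1 kcal/mol barrier in free energy (harmonic, 1 M) above the separated molecules at ωB97M-V/def2-TZVP//B3LYP-D3(BJ)/def2-SVP in the gas phase and a 22.2 kcal/mol barrier in free energy (low modes after Grimme, 1 M) above the separated molecules at ωB97M-V/def2-TZVP//B3LYP-D3(BJ)/def2-SVP in the gas phase.

Now we hold the geometries still and change the level. Keeping the structures of the saddle point and of the minima on both sides as B3LYP-D3(BJ)/def2-SVP gave them, the barrier in electronic energy above the separated molecules in the gas phase is 2.3 kcal/mol at B3LYP-D3(BJ)/def2-SVP, 12.0 kcal/mol at B3LYP/6-31G(d), 7.8 kcal/mol at M06-2X/6-311+G(d,p) and 8.9 kcal/mol at ωB97M-V/def2-TZVP. Going from B3LYP-D3(BJ)/def2-SVP to B3LYP/6-31G(d)//B3LYP-D3(BJ)/def2-SVP, in electronic energy in the gas phase, raises the barrier, counted from the separated molecules, by 9.6 kcal/mol. Going from B3LYP-D3(BJ)/def2-SVP to M06-2X/6-311+G(d,p)//B3LYP-D3(BJ)/def2-SVP, in electronic energy in the gas phase, raises the barrier, counted from the separated molecules, by 5.4 kcal/mol.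

The continuum media go on the board last. Going from the gas phase to a conductor-like polarizable continuum model of toluene at B3LYP-D3(BJ)/def2-SVP, in electronic energy, raises the barrier, counted from the separated molecules, by 4.1 kcal/mol, and going from the gas phase to the SMD (solvation model based on density) continuum model of toluene at B3LYP-D3(BJ)/def2-SVP, in electronic energy, raises the barrier, counted from the separated molecules, by 1.9 kcal/mol. Going from the gas phase to a conductor-like polarizable continuum model of acetonitrile at B3LYP-D3(BJ)/def2-SVP, in electronic energy, raises the barrier, counted from the separated molecules, by 7.5 kcal/mol, and going from the gas phase to the SMD (solvation model based on density) continuum model of acetonitrile at B3LYP-D3(BJ)/def2-SVP, in electronic energy, raises the barrier, counted from the separated molecules, by 6.3 kcal/mol.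

That leaves the place where the step leads. We find a reaction energy in electronic energy between the separate, relaxed molecules of the two sides at ωB97M-V/def2-TZVP//B3LYP-D3(BJ)/def2-SVP in the gas phase that comes to -65.4 kcal/mol. The blind forecast of -48.0 kcal/mol for the reaction energy in electronic energy between the separate, relaxed molecules of the two sides at ωB97M-V/def2-TZVP//B3LYP-D3(BJ)/def2-SVP in the gas phase lies 17.4 kcal/mol over the calculated value. We also have a reaction energy in electronic energy between the minima at the two ends of the path at B3LYP-D3(BJ)/def2-SVP in the gas phase that comes to -54.4 kcal/mol. We end on a reaction energy in electronic energy between the minima at the two ends of the path at ωB97M-V/def2-TZVP//B3LYP-D3(BJ)/def2-SVP in the gas phase that comes to -54.6 kcal/mol.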